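Which bonds must be made and which broken, and between which labelled atoms, is read from the reaction as drawn: `Cl[C:2]#[N+:5][N-:8]c1ccccc1.C[C:9](CC(F)(F)F)=[O:4]>>C[C@:9]1(CC(F)(F)F)[N:8](c2ccccc2)[N:5]=[C:2](Cl)[O:4]1`. As drawn, from left to right, this step is a 1,3-dipolar cycloaddition of a nitrile imine to a carbonyl group.

Two bonds form, C2-O4 and N8-C9, and each joins an atom of one reactant to an atom of the other. The drawing severs no link outright; the change falls on two multiple bonds. O4-C9 drops to a single bond, and C2-N5, drawn triple on the left, stands as a double bond on the right.

The nitrile imine is `Cl[C:2]#[N+:5][N-:8]c1ccccc1`. Its C2 carries a chlorine atom and the triple bond to N5, which bears the formal positive charge. N5 is bonded to N8, which bears the formal negative charge and a phenyl ring. Its partner, `C[C:9](=[O:4])CC(F)(F)F`, is a ketone: the carbonyl carbon C9 carries a methyl group and a methylene group that leads on to a trifluoromethyl group, and O4 is the carbonyl oxygen.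

The product, `C[C@@:9]1(CC(F)(F)F)[O:4][C:2](Cl)=[N:5][N:8]1c1ccccc1`, is a neutral molecule with a new five-membered ring of C2, N5, N8, C9 and O4, and the formal charges of the nitrile imine are gone. In it, C2 stands between O4 and N5 and bears the chlorine atom, while N8 is bonded to N5, C9 and the phenyl ring. C9 has four different neighbours, O4, N8, the methyl group and the methylene group, and it is drawn as a single configuration.

Each reaction energy is taken between the separate, relaxed molecules of the two sides; both levels are run on one set of geometries, from B3LYP-D3(BJ)/def2-SVP; electronic energies in the gas phase are used throughout. The reaction energy of this step is -51.2 kcal/mol at B3LYP-D3(BJ)/def2-SVP, -58.1 kcal/mol at ωB97M-V/def2-TZVP; the shift is -6.9 kcal/mol. Over 80 counted steps of this class, the same change of level shifts the reaction energy by -6.0 kcal/mol in the median, by -7.6 kcal/mol to -5.0 kcal/mol in eight of ten; this step is among those counted and lies inside that span. For a further step in this class, take 6.0 kcal/mol off the value at B3LYP-D3(BJ)/def2-SVP, and the result estimates that step's reaction energy at ωB97M-V/def2-TZVP, allowing 1.6 kcal/mol, that span's farthest reach from its median; such a margin covers the move from one level to the other and says nothing of the error left at the second. Worked on this step, -51.2 kcal/mol less 6.0 kcal/mol makes -57.2 kcal/mol, against -58.1 kcal/mol at ωB97M-V/def2-TZVP, 0.9 kcal/mol away, inside the margin; taken over unchanged, the value at B3LYP-D3(BJ)/def2-SVP would lie 6.9 kcal/mol from the one at ωB97M-V/def2-TZVP.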